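The reactant `C[C:5](=O)[O:8]/[C:9](C)=[C:4](/c1ccncc1)[C:2](C(F)(F)F)=[O:3]` carries an acetyl group on O8, with C5 as its carbonyl carbon and a methyl group as the other carbon substituent on C5. O8 is bonded to C9, which also bears a methyl group and is double-bonded to C4. C4 holds a pyridine ring, joined through the ring carbon opposite the nitrogen, and is bonded to C2. C2 bears a trifluoromethyl group and is double-bonded to O3. O3 and O8 therefore stand on the two neighbours of C4 outside the ring, and these two oxygens differ in their carbon: C2 carries the trifluoromethyl group, C9 the methyl group.

The product `C[C:5](=O)[O:3]/[C:2](C(F)(F)F)=[C:4](/c1ccncc1)[C:9](C)=[O:8]` has the acetyl group on O3. The methyl group stays on C9, the trifluoromethyl group on C2 and the pyridine ring on C4, and as drawn no bond between two carbons forms or breaks. O3-C5 forms and O8-C5 breaks in the same step. In the drawing, C2-C4 and C9-O8 rise to a double bond, and O3-C2 and C4-C9 drop to a single bond.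

The step drawn here, read from left to right, is a 1,5-shift of an acyl group between the two oxygens of an enol ester of a 1,3-dicarbonyl compound.

The structures leave open what this exchange of oxygens at C5 costs in energy and where its saddle point stands; these are matters for the calculation. Unless something else is named, an energy here is an electronic energy at B3LYP-D3(BJ)/def2-SVP in the gas phase, and a barrier is counted from the minimum at the reactant end of the path. Charges are IAO charges and bond orders are Wiberg bond orders in the IAO basis. The path has a single stage.

The atom to look at along this path is C5, with its two contacts O3-C5 and O8-C5. At 24% of the stretch of the path in which the bonds change the electronic energy at B3LYP-D3(BJ)/def2-SVP in the gas phase is 5.3 kcal/mol above the minimum at the reactant end of the path, with O3-C5 at 2.18 Å (bond order 0.09), O8-C5 at 1.45 Å (0.84).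

Where does the transition state lie? The transition state lies at 52% of the stretch of the path in which the bonds change.

How far has the change in bond order come at the transition state? The two forming and breaking bonds have made 50% of their change in bond order at the transition state, on average: by that measure (under 40% early, over 60% late) it is central; where it lies on the way, in per cent of the stretch, is another measure.

How high is the barrier? The calculation gives a barrier in electronic energy above the minimum at the reactant end of the path at B3LYP-D3(BJ)/def2-SVP in the gas phase that comes to 13.2 kcal/mol. Beside it stands a barrier in electronic energy above the minimum at the reactant end of the path at ωB97M-V/def2-TZVP//B3LYP-D3(BJ)/def2-SVP in the gas phase that comes to 15.5 kcal/mol.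

Beyond the transition state, the contacts to read at C5 are again O3-C5 and O8-C5. At 75% of the stretch of the path in which the bonds change the electronic energy at B3LYP-D3(BJ)/def2-SVP in the gas phase is 7.1 kcal/mol above the minimum at the reactant end of the path, with O3-C5 at 1.48 Å (bond order 0.79), O8-C5 at 2.12 Å (0.13). At 75% of that stretch the path is not yet at its end: the energy there lies 6.3 kcal/mol above the minimum at the product end of the path. The calculation gives a 0.8 kcal/mol reaction energy in electronic energy between the minima at the two ends of the path at B3LYP-D3(BJ)/def2-SVP in the gas phase.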